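A: How high is the barrier for this step?

B: First the drawing. `[Pd+:5](<-[P:3](C(C)(C)C)(C(C)(C)C)C(C)(C)C)(<-[OH:6][B-:4]1(OCCO1)[c:2]1ccc(cc1)F)[c:1]1c[nH]nc1C(Nc1c(n(nc1)C)C(N1CCCCC1)=O)=O>>[Pd:5](<-[OH:6][B:4]1OCCO1)([c:2]1ccc(F)cc1)(<-[P:3](C(C)(C)C)(C(C)(C)C)C(C)(C)C)[c:1]1c[nH]nc1C(=O)Nc1c(C(=O)N2CCCCC2)n(C)nc1`

A: What kind of step is it?

B: The step is the transmetalation of an aryl boronate to palladium.

A: Where do the numbers come from?

B: OrbMol v2 (a neural network potential) provided geometries and energies.

A: What sits on palladium?

B: Pd5 holds O6, the hydroxyl oxygen shared with boron, and C1, a carbon of a pyrazole ring. The ring carbon beside C1 bears an amide. That amide leads to a second pyrazole, methylated on nitrogen and carrying a piperidine amide. The phosphine is tri-tert-butylphosphine, bound through P3.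

A: And what sits on boron?

B: B4 lies in a ring with the two oxygens of an ethylene glycol unit, and it also holds O6 and C2 of a para-fluorophenyl group. That aryl group is the one that moves. The bond Pd5-C2 is completed, and C2-B4 is lost.

A: Does C2 touch the metal before the step begins?

B: The drawing leaves it out, but C2 bridges B4 and Pd5 from the start. Pd5-C2 measures 2.15 Å at the top of the barrier, against 2.37 Å in the starting form and 2.03 Å in the final form.

A: How far has the aryl group left boron at the top of the barrier?

B: C2-B4 is 1.64 Å in the starting form and 2.00 Å at the top of the barrier. B4-O6 is 1.55 Å in the starting form, 1.45 Å at the top of the barrier and 1.39 Å in the final form. The sum of the three oxygen-boron-oxygen angles at B4 is 325° in the starting form, 343° at the top of the barrier and 360° in the final form.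

A: How are the atoms arranged around Pd5?

B: In the starting form Pd5-O6 is 2.14 Å, at the top of the barrier 2.18 Å. At the top of the barrier the four atoms on Pd5 pair off, C2 across from P3 and O6 across from C1. The angle P3-Pd5-C2 is 175° at the top of the barrier and 178° in the final form. The angle C1-Pd5-C2 goes from 97° in the starting form to 86° at the top of the barrier and to 81° in the final form.

A: What was the method trained to copy?

B: The potential imitates ωB97M-V in def2-TZVPD.

A: Now the energies?

B: Energies are gas-phase electronic energy, counted from the starting minimum. The step carries a barrier of 9.2 kcal/mol. The barrier is that of a single initial conformer.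

A: Where does the step end?

B: The step ends 1.6 kcal/mol below its start, leaving 10.8 kcal/mol for the reverse step.

A: What about the rest of the coupling?

B: Only this step of the coupling was computed, starting from the bound boronate.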